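Start with the groups in `C[CH:4](C)[C:9](=O)[NH:8]CN>>C[CH2:4]C.NC[N:8]=[C:9]=O`: on the left stands a secondary amide whose carbonyl carbon C9 carries an isopropyl group and whose nitrogen N8 carries one hydrogen, H8, and an aminomethyl group. By its class are meant the steps of two public data sets, computed anew, that share its pattern of bonds formed, broken and changed in order between the same elements. What does each reacting atom bear as drawn? C4 is the central carbon of the isopropyl group, so it has two methyl groups, one hydrogen of its own and the bond to C9. C9 has the carbonyl oxygen, C4 and N8, and stands between C4 and N8. N8 has C9, H8 and the methylene carbon of the aminomethyl group. That methylene carbon ends in a primary amino group, and neither it nor the amino group is a reacting atom.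

Which bonds change? One forms, two break and one changes in order. C4-H8 forms and N8-H8 breaks: the hydrogen on the amide nitrogen ends on the isopropyl carbon. C4-C9 breaks, and that parts the molecule in two. N8-C9 rises to a double bond. How many atoms take part? Four: C4, H8, N8 and C9. At the saddle point these reacting atoms form a ring of four atoms. And what is new on the right of the arrow? Two molecules stand there, one from each side of the broken C4-C9: propane, whose central carbon C4 now bears the former H8, and aminomethyl isocyanate, whose nitrogen N8 bears no hydrogen and is joined to C9 in a chain of double bonds running on to the oxygen.

Electronic energies in the gas phase, barriers from the minimum at the reactant end of the path; both levels on geometries from B3LYP-D3(BJ)/def2-SVP. This step's barrier reads 86.1 kcal/mol at M06-2X/def2-TZVP and 86.6 kcal/mol at ωB97M-V/def2-TZVP, a move by +0.5 kcal/mol. Of its class 175 steps are computed alike: for them that move has a median of -0.5 kcal/mol, and eight of ten lie between -2.0 kcal/mol and +0.7 kcal/mol: this step lies inside that span. The class's median move, -0.5 kcal/mol, is small: what counts on a next step of this class computed alike is the allowance: the barrier at M06-2X/def2-TZVP with the median added came within 1.5 kcal/mol of the barrier at ωB97M-V/def2-TZVP in eight of ten or more of these steps. On this step itself 86.1 kcal/mol with the median added gives 85.6 kcal/mol, 1.0 kcal/mol from the 86.6 kcal/mol at ωB97M-V/def2-TZVP: within that allowance; without the median added the miss is 0.5 kcal/mol; this step is one of the 175 steps counted.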